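Two bonds are at issue in `C[Si](C)(C)/[CH:1]=[CH:2]/[CH2:9][SiH3:6]>>C[Si](C)(C)[C@@H:1]([CH:2]=[CH2:9])[SiH3:6]`. Si6-C1 forms. Si6-C9 breaks. As drawn, from left to right, this step is a 1,3-silyl shift of an allylsilane. On the left stands a chain of three carbons: C1 carries a trimethylsilyl group and one hydrogen and is double-bonded to C2, which has one hydrogen and is joined to the methylene carbon C9. C9 holds Si6, a silyl group with three hydrogens on silicon. The trimethylsilyl group and C9 are drawn trans across the double bond. Si6 passes from C9 to C1. C2-C1 drops to a single bond and C9-C2 rises to a double bond, leaving C9 as the methylene end of a vinyl group. On the right, C1 carries four different groups: one hydrogen, the trimethylsilyl group, Si6 and that vinyl group. It is a stereocentre, drawn as one hand. Each reaction energy is taken between the reactant and the product, each at its lowest located minimum; only the level of the energy changes: the geometries are those of B3LYP-D3(BJ)/def2-SVP; electronic energies in the gas phase are used throughout. At B3LYP/def2-SVP this step's reaction energy is 2.4 kcal/mol; at B3LYP-D3(BJ)/def2-SVP it is -0.7 kcal/mol, a shift of -3.1 kcal/mol; so the reaction energy changes sign with the level. For this class (227 counted steps), shifts run from -2.8 kcal/mol to -0.7 kcal/mol in eight cases of ten, with a median of -2.0 kcal/mol; this step, one of those counted, lies under that span. On a further step of the class, take 2.0 kcal/mol off the value at B3LYP/def2-SVP, and the result estimates its reaction energy at B3LYP-D3(BJ)/def2-SVP, usually to within 1.3 kcal/mol (how far the span above reaches from its median); such a margin covers the move from one level to the other and says nothing of the error left at the second. This step by the rule: 2.4 kcal/mol less 2.0 kcal/mol comes to 0.4 kcal/mol, against -0.7 kcal/mol at B3LYP-D3(BJ)/def2-SVP; 1.1 kcal/mol apart, inside the margin; since the margin is the span's longer side, a step beyond the end nearer the median can still lie inside it.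

How often such an estimate holds was counted on some computed cases of the class; for further cases it may hold less often.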